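`Br[C:4]#[N+:9][O-:8].CC(C)(Br)[CH:3]=[O:5]`

Five atoms make up the ring in which the bonds change, C4, N9 and O8 of one molecule and C3 and O5 of the other: `Br[C:4]#[N+:9][O-:8].CC(C)(Br)[CH:3]=[O:5]>>CC(C)(Br)[C@H:3]1[O:8][N:9]=[C:4](Br)[O:5]1`. Two bonds form, C4-O5 and O8-C3, O5-C3 drops to a single bond, and C4-N9 drops from a triple to a double bond. C3 ends up bonded to both O5 and O8, and bromine stays on C4. As drawn, from left to right, this step is a 1,3-dipolar cycloaddition of a nitrile oxide to a carbonyl group.

A sceptic asks what "the barrier" of this step refers to. Which kind of energy is meant, and counted from which zero? Energies are given in electronic energy at ωB97M-V/def2-TZVP//B3LYP-D3(BJ)/def2-SVP in the gas phase and a barrier is counted from the separated molecules, unless something else is named. On that convention the saddle point stands at a barrier of 9.7 kcal/mol above the separated molecules, in electronic energy at ωB97M-V/def2-TZVP//B3LYP-D3(BJ)/def2-SVP in the gas phase.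

What does zero-point motion do to that figure? The calculation places the saddle point at a barrier of 10.5 kcal/mol above the separated molecules, in electronic energy with zero-point energy at ωB97M-V/def2-TZVP//B3LYP-D3(BJ)/def2-SVP in the gas phase. And once thermal terms enter the enthalpy? Next comes a barrier of 9.6 kcal/mol above the separated molecules, in enthalpy at ωB97M-V/def2-TZVP//B3LYP-D3(BJ)/def2-SVP in the gas phase.

Free energy is the next thing to check. The free energy of activation is the difference in free energy between the transition state and the starting species, the quantity that enters a rate expression. The harmonic treatment yields a barrier of 23.0 kcal/mol above the separated molecules, in free energy (harmonic, 1 atm) at ωB97M-V/def2-TZVP//B3LYP-D3(BJ)/def2-SVP in the gas phase. The low modes are a choice of their own, so what do they do? Their treatment brings a barrier of 23.1 kcal/mol above the separated molecules, in free energy (low modes after Grimme, 1 atm) at ωB97M-V/def2-TZVP//B3LYP-D3(BJ)/def2-SVP in the gas phase. And the standard state? The other convention yields a barrier of 21.2 kcal/mol above the separated molecules, in free energy (low modes after Grimme, 1 M) at ωB97M-V/def2-TZVP//B3LYP-D3(BJ)/def2-SVP in the gas phase.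

All these figures start from the separated molecules. Yet the two partners also form a complex, a minimum at the reactant end of the path. What does the saddle point cost from there? From that minimum the calculation reaches a barrier of 15.7 kcal/mol above the complex of the two partners, in electronic energy at ωB97M-V/def2-TZVP//B3LYP-D3(BJ)/def2-SVP in the gas phase. The same zero also carries a barrier of 18.1 kcal/mol above the complex of the two partners, in free energy (low modes after Grimme, 1 atm) at ωB97M-V/def2-TZVP//B3LYP-D3(BJ)/def2-SVP in the gas phase.

How far apart do the two zeros lie? Counted from the complex of the two partners the barrier in electronic energy at B3LYP-D3(BJ)/def2-SVP in the gas phase is 7.7 kcal/mol higher than counted from the separated molecules. One caution: in a basis of this size each partner borrows the other's basis functions once the two are close, which lowers the complex and the transition state by a few kcal/mol against the separated molecules (basis-set superposition).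

Where does the step lead?

The path ends with a -29.3 kcal/mol reaction energy between the minima at the two ends of the path, in electronic energy at B3LYP-D3(BJ)/def2-SVP in the gas phase.

The step shows a -40.0 kcal/mol reaction energy between the minima at the two ends of the path, in electronic energy at ωB97M-V/def2-TZVP//B3LYP-D3(BJ)/def2-SVP in the gas phase.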